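`CO[C:2](=O)[C@:4]1(C)[CH:6]=[CH:1][CH:9]=[C:5]1OC(C)C>>CO[C:2](=O)[C@:5]1(OC(C)C)[C:4](C)=[CH:6][CH:1]=[CH:9]1`

`CO[C:2](=O)[C@@:4]1(C)[CH:6]=[CH:1][CH:9]=[C:5]1COC(C)=O>>CO[C:2](=O)[C@@:5]1(COC(C)=O)[C:4](C)=[CH:6][CH:1]=[CH:9]1`

One class holds both reactions shown: taken from left to right as drawn, either one is a [1,5]-sigmatropic shift of an acyl group around a cyclopentadiene ring.

The isopropoxy member and the acetoxymethyl member share a five-membered carbon ring of C4, C6, C1, C9 and C5, a methyl group on C4, and a methyl ester group whose carbonyl carbon is C2. On the left-hand side of each reaction stands a cyclopentadiene in which C4 is the saturated ring carbon, bearing both the methyl group and the ester group. On the right-hand side stands an isomeric cyclopentadiene in which C5 is the saturated ring carbon, bearing the ester group, while C4 is a doubly bonded ring carbon with its methyl group. Between the two sides, C2-C5 forms and C2-C4 breaks. In the ring, C4-C6 rises to a double bond, C9-C1 rises to a double bond, C5-C9 drops to a single bond, and C1-C6 drops to a single bond. The one group that is changed stands on C5: an isopropoxy group, bound through its oxygen, in the isopropoxy member, and an acetoxymethyl group, bound through its methylene carbon, in the acetoxymethyl member. On the left-hand side this group sits on C5, a doubly bonded ring carbon next to C4, which carries the ester group. On the right-hand side it sits on C5 beside the ester group, on an atom of the new bond.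

Either member's reaction energy is a difference between the reactant and the product, each at its lowest located minimum: right-hand side less left-hand side; the reaction energies compared are electronic ones, from the single level B3LYP-D3(BJ)/def2-SVP; a difference of 1.0 kcal/mol or less is too close to call; above that, the lower reaction energy is the more negative or less positive one; the structures of reactants and products were optimised once, in the gas phase, and both media use them.

The isopropoxy member's reaction energy in the gas phase amounts to 8.4 kcal/mol, the acetoxymethyl member's to -0.1 kcal/mol; the two differ by 8.5 kcal/mol, with the acetoxymethyl member the lower.

In a conductor-like polarizable continuum model of toluene the reaction energy of the isopropoxy member is 8.4 kcal/mol and that of the acetoxymethyl member 0.8 kcal/mol: the acetoxymethyl member is lower in reaction energy by 7.6 kcal/mol.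

On paper, the acetoxymethyl member's reaction forwards and the isopropoxy member's backwards add up to an exchange, whose energy is the acetoxymethyl member's reaction energy less the isopropoxy member's.

The isopropoxy member's reaction energy shifts by 0.0 kcal/mol between the gas phase and the conductor-like model of toluene; the acetoxymethyl member's shifts by +0.9 kcal/mol: the difference goes from -8.5 kcal/mol to -7.6 kcal/mol, a change of 0.9 kcal/mol.

The count for this class covers 126 pairs built from 121 reactions: by size, reaction energies shift by 0.2 kcal/mol in the median and differences change by 0.1 kcal/mol; eight in ten differences change by no more than 0.3 kcal/mol; for the 60 pairs that can be ranked in the gas phase, the ranking in the conductor-like model of toluene is the same in 56, reversed in none and too close to call in 4; this pair is part of that count.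

In the case of one more pair from this class, the difference in the gas phase is kept as the estimate in the conductor-like model of toluene, with 0.3 kcal/mol either way covering eight cases out of ten; in 56 of the 60 ranked pairs the lower member stays the same; for a single reaction energy the median shift is 0.2 kcal/mol, two times the difference's 0.1 kcal/mol or more; the counts compare one setting with the other and give no verdict on the continuum model.

In this pair the difference changes by 0.9 kcal/mol, outside the rule's 0.3 kcal/mol; and the acetoxymethyl member keeps the lower reaction energy from the gas phase to the conductor-like model of toluene.

How often such an estimate holds was counted on some computed cases of the class; for further cases it may hold less often.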